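Start with the bonds, and read them off the step as drawn: `COC(OC)[C@H:1]1[S:9][CH:3]=[C:6]1C>>COC(OC)/[CH:1]=[C:6](\C)[CH:3]=[S:9]`. One bond breaks, S9-C1, and no bond between new partners forms. The reactant holds a four-membered ring. C1 carries the dimethoxymethyl group, and C6 carries the methyl group. Three more bonds have to be redrawn. S9-C3 rises to a double bond. C6-C1 rises to a double bond. C3-C6 drops to a single bond.

As drawn, from left to right, this step is a four-electron ring opening of a 2H-thiete.

What do you want to know about it? How high is the barrier? And when you say "the barrier", which number do you mean? One saddle point can carry several numbers, all of them correct, so let us walk through them in order.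

Fix the convention for the count: unless something else is named, barriers are counted from the reactant at its lowest located minimum and given in electronic energy, in the gas phase, at ωB97M-V/def2-TZVP//B3LYP-D3(BJ)/def2-SVP. On that footing the calculation finds a barrier of 29.7 kcal/mol at ωB97M-V/def2-TZVP//B3LYP-D3(BJ)/def2-SVP in the gas phase, in electronic energy, above the reactant at its lowest located minimum.

Now climb the ladder of energies, one rung at a time. The next rung holds a barrier of 28.7 kcal/mol at ωB97M-V/def2-TZVP//B3LYP-D3(BJ)/def2-SVP in the gas phase, in electronic energy with zero-point energy, above the reactant at its lowest located minimum. Enthalpy comes after it, and there you meet a barrier of 28.5 kcal/mol at ωB97M-V/def2-TZVP//B3LYP-D3(BJ)/def2-SVP in the gas phase, in enthalpy, above the reactant at its lowest located minimum. What does that rung look like as a shift? At B3LYP-D3(BJ)/def2-SVP in the gas phase, enthalpy in place of electronic energy lowers the barrier, counted from the reactant at its lowest located minimum, by 1.2 kcal/mol.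

Free energy is next, and you find a barrier of 29.1 kcal/mol at ωB97M-V/def2-TZVP//B3LYP-D3(BJ)/def2-SVP in the gas phase, in free energy (harmonic, 1 atm), above the reactant at its lowest located minimum. Seen as a shift, at B3LYP-D3(BJ)/def2-SVP in the gas phase, free energy (harmonic, 1 atm) in place of electronic energy moves the barrier, counted from the reactant at its lowest located minimum, by 0.6 kcal/mol: the two values count as about the same.

What about the soft vibrations? The treatment of low modes after Grimme gives each vibration an entropy between that of a harmonic oscillator and that of a free rotor, the softer the vibration the closer to the rotor, while zero-point energy and enthalpy stay harmonic. Treated that way, the saddle point stands at a barrier of 28.9 kcal/mol at ωB97M-V/def2-TZVP//B3LYP-D3(BJ)/def2-SVP in the gas phase, in free energy (low modes after Grimme, 1 atm), above the reactant at its lowest located minimum. Seen as a shift, at B3LYP-D3(BJ)/def2-SVP in the gas phase, free energy (low modes after Grimme, 1 atm) in place of electronic energy moves the barrier, counted from the reactant at its lowest located minimum, by 0.8 kcal/mol: the two values count as about the same.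

One rung remains, the standard state. With the harmonic treatment, the new standard state gives a barrier of 29.1 kcal/mol at ωB97M-V/def2-TZVP//B3LYP-D3(BJ)/def2-SVP in the gas phase, in free energy (harmonic, 1 M), above the reactant at its lowest located minimum. With the low modes after Grimme, it gives a barrier of 28.9 kcal/mol at ωB97M-V/def2-TZVP//B3LYP-D3(BJ)/def2-SVP in the gas phase, in free energy (low modes after Grimme, 1 M), above the reactant at its lowest located minimum.

From where do you count? One molecule takes part here, so there are no two partners to separate. Everything so far starts from the reactant at its lowest located minimum. The minimum at the reactant end of the path is a starting point of its own, and from it you get a barrier of 28.3 kcal/mol at ωB97M-V/def2-TZVP//B3LYP-D3(BJ)/def2-SVP in the gas phase, in electronic energy, above the minimum at the reactant end of the path.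

Where does the step lead? The step has a reaction energy of -4.5 kcal/mol at B3LYP-D3(BJ)/def2-SVP in the gas phase, in electronic energy, between the minima at the two ends of the path. The same step has a reaction energy of 0.5 kcal/mol at ωB97M-V/def2-TZVP//B3LYP-D3(BJ)/def2-SVP in the gas phase, in electronic energy, between the minima at the two ends of the path.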